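Reading the drawing before anything else: `CC(=O)OC[C:4]1=[CH:2][C@@H:1]([B:8]2OCCO2)[CH:9]=[CH:7]1>>CC(=O)OC[C:4]1=[CH:7][C@H:9]([B:8]2OCCO2)[CH:1]=[CH:2]1`. The main ring is a five-membered carbon ring with two carbon-carbon double bonds. On the left, C1 carries one hydrogen and the boron, B8. The boryl group is itself a five-membered ring of boron, two oxygens and two carbons. C1 has two ring neighbours, C2 and C9, and each of these is a ring carbon with one hydrogen. C2 is double-bonded to C4, and C4 carries the side chain, a methylene group with an acetate ester on it. C9 is double-bonded to C7, and C7 is joined to C4 to close the ring.

Comparing the two sides of the drawing: B8-C9 forms and B8-C1 breaks. C9-C7 drops to a single bond and C4-C2 drops to a single bond, while C1-C2 rises to a double bond and C7-C4 rises to a double bond. As drawn, from left to right, this step is a [1,5]-sigmatropic shift of a boryl group around a cyclopentadiene ring. The two sides of this step are mirror images of one molecule, which a drawing without stereo marks does not show: the step is degenerate.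

The saddle point and the minima on both sides were optimised at B3LYP-D3(BJ)/def2-SVP in gas phase, and every other level here is a single point on those geometries. How high is the barrier at the geometry's own level? What does each single point give for this one saddle point? And what does each level give for the reaction energy? Unless the sentence names something else, read every energy as electronic energy at B3LYP-D3(BJ)/def2-SVP in the gas phase and every barrier as measured from the reactant at its lowest located minimum.

The saddle point comes with a 13.0 kcal/mol barrier in electronic energy above the reactant at its lowest located minimum at B3LYP-D3(BJ)/def2-SVP in the gas phase. The first single point keeps the basis set and comes out with a 12.4 kcal/mol barrier in electronic energy above the reactant at its lowest located minimum at B3LYP/def2-SVP//B3LYP-D3(BJ)/def2-SVP in the gas phase. Moving to another basis set gives a 12.9 kcal/mol barrier in electronic energy above the reactant at its lowest located minimum at B3LYP/6-31G(d)//B3LYP-D3(BJ)/def2-SVP in the gas phase. Another functional on that basis set gives a 10.7 kcal/mol barrier in electronic energy above the reactant at its lowest located minimum at M06-2X/6-31G(d)//B3LYP-D3(BJ)/def2-SVP in the gas phase. The remaining two single points bring a new basis set: one comes to a 10.1 kcal/mol barrier in electronic energy above the reactant at its lowest located minimum at PBE0-D3(BJ)/def2-TZVP//B3LYP-D3(BJ)/def2-SVP in the gas phase, the other to a 12.3 kcal/mol barrier in electronic energy above the reactant at its lowest located minimum at ωB97M-V/def2-TZVP//B3LYP-D3(BJ)/def2-SVP in the gas phase.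

Now the reaction energies, with the levels in that order again. The geometry's own level has a reaction energy of 0.0 kcal/mol in electronic energy between the reactant and the product, each at its lowest located minimum at B3LYP-D3(BJ)/def2-SVP in the gas phase, and the first single point has a reaction energy of 0.0 kcal/mol in electronic energy between the reactant and the product, each at its lowest located minimum at B3LYP/def2-SVP//B3LYP-D3(BJ)/def2-SVP in the gas phase. Next stand a reaction energy of 0.0 kcal/mol in electronic energy between the reactant and the product, each at its lowest located minimum at B3LYP/6-31G(d)//B3LYP-D3(BJ)/def2-SVP in the gas phase and a reaction energy of 0.0 kcal/mol in electronic energy between the reactant and the product, each at its lowest located minimum at M06-2X/6-31G(d)//B3LYP-D3(BJ)/def2-SVP in the gas phase. The remaining two are a reaction energy of 0.0 kcal/mol in electronic energy between the reactant and the product, each at its lowest located minimum at PBE0-D3(BJ)/def2-TZVP//B3LYP-D3(BJ)/def2-SVP in the gas phase and a reaction energy of 0.0 kcal/mol in electronic energy between the reactant and the product, each at its lowest located minimum at ωB97M-V/def2-TZVP//B3LYP-D3(BJ)/def2-SVP in the gas phase.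

How far does each barrier stand from the one at the geometry's own level? Taking the levels in order once more, from B3LYP-D3(BJ)/def2-SVP to B3LYP/def2-SVP//B3LYP-D3(BJ)/def2-SVP the barrier, counted from the reactant at its lowest located minimum, moves by 0.6 kcal/mol: the two values count as about the same; both barriers are in electronic energy in the gas phase. Next, from B3LYP-D3(BJ)/def2-SVP to B3LYP/6-31G(d)//B3LYP-D3(BJ)/def2-SVP the barrier, counted from the reactant at its lowest located minimum, moves by 0.1 kcal/mol: the two values count as about the same; both barriers are in electronic energy in the gas phase. For the third single point, from B3LYP-D3(BJ)/def2-SVP to M06-2X/6-31G(d)//B3LYP-D3(BJ)/def2-SVP the barrier, counted from the reactant at its lowest located minimum, falls by 2.3 kcal/mol; both barriers are in electronic energy in the gas phase. Then, from B3LYP-D3(BJ)/def2-SVP to PBE0-D3(BJ)/def2-TZVP//B3LYP-D3(BJ)/def2-SVP the barrier, counted from the reactant at its lowest located minimum, falls by 2.9 kcal/mol; both barriers are in electronic energy in the gas phase. Finally, from B3LYP-D3(BJ)/def2-SVP to ωB97M-V/def2-TZVP//B3LYP-D3(BJ)/def2-SVP the barrier, counted from the reactant at its lowest located minimum, moves by 0.7 kcal/mol: the two values count as about the same; both barriers are in electronic energy in the gas phase.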